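I start with what the forecaster could see. It had the two structures, the list of bonds that change, the method and the medium. It had no energy, no length, no bond order from the calculation. I put myself in the same seat and read the structures.

The reactant is `C/[CH:6]=[C:3](\O)[N:8]=[CH2:7]`. I trace a chain of four atoms: C7, N8, C3, C6. C7 is a methylene end, double-bonded to N8. N8 is singly bonded to C3. C3 bears the hydroxyl group and is double-bonded to C6. C6 bears a methyl group and one hydrogen. The product is `C[CH:6]1[CH2:7][N:8]=[C:3]1O`. Here the same four atoms make a ring, so the two ends of the chain must have met. C6-C7 forms. C3-C6 drops to a single bond. C3-N8 rises to a double bond. C7-N8 drops to a single bond. As drawn, nothing breaks. I commit to that bookkeeping and move on.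

Now the forecaster's reasoning. The forecaster pictured a thermal ring closure of the four-atom chain, with the two ends twisting in the same sense. It reasoned that the end orbitals on so short a chain would have to rotate a good deal before they could overlap. The forecaster judged that closing an open chain to so small a ring should be costly in itself. It thought the methyl group and the hydroxyl group would give no help, and that the hydroxyl group might stabilise the open form and so push the barrier up. The forecaster expected the product to lie above the reactant, and it inferred that the transition state would be late. For the new bond, the forecaster reasoned that the cost of the ring should only develop once the ends are close, so the ends were expected to be still apart and partly twisted at the saddle point.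

That is the forecast. Now I go through the calculation, one item at a time.

I begin with the geometry. At the saddle point the reacting atoms form a ring of four atoms, and the path has a single stage. The optimised saddle point carries a single imaginary frequency of 565i cm-1. The question I care about is the gap between the two chain ends. The optimised structure has C6-C7 measuring 2.17 Å at the transition state, against C6-C7 measuring 1.56 Å at the product end of the path. On this distance, the blind forecast of 2.15 Å for C6-C7 at the transition state came out 0.02 Å too short, which counts as a hit.

Next I ask how high the saddle point lies. I need a convention for energies: the level is ωB97M-V/def2-TZVP//B3LYP-D3(BJ)/def2-SVP in the gas phase and the energies are given in electronic energy, unless something else is named; a barrier is counted from the minimum at the reactant end of the path. I check the spread over the methods. On the geometries optimised at B3LYP-D3(BJ)/def2-SVP, the saddle point's and those of the minima on both sides, the barrier in electronic energy above the minimum at the reactant end of the path in the gas phase comes to 33.3 kcal/mol at B3LYP-D3(BJ)/def2-SVP, 33.9 kcal/mol at M06-2X/def2-TZVP and 32.4 kcal/mol at ωB97M-V/def2-TZVP. I also note the balance of the step, a reaction energy in electronic energy between the minima at the two ends of the path at ωB97M-V/def2-TZVP//B3LYP-D3(BJ)/def2-SVP in the gas phase that comes to -6.7 kcal/mol. At this level and between these minima, the forecaster's guess that the product would lie above the reactant does not hold. The climb I keep in view is a barrier of 32.4 kcal/mol in electronic energy above the minimum at the reactant end of the path at ωB97M-V/def2-TZVP//B3LYP-D3(BJ)/def2-SVP in the gas phase. The blind forecast of 40.0 kcal/mol for the barrier in electronic energy above the minimum at the reactant end of the path at ωB97M-V/def2-TZVP//B3LYP-D3(BJ)/def2-SVP in the gas phase came out 7.6 kcal/mol too high.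

The remaining question is where on the path the saddle point sits. For that I want bond orders, and a word on what they are: the charges are IAO charges and the bond orders are of Wiberg's kind, in the IAO basis, at B3LYP-D3(BJ)/def2-SVP. Along the chain I find a C7-N8 bond order of 1.35 at the transition state, a C3-N8 bond order of 1.47 and a C3-C6 bond order of 1.26. The new bond shows a C6-C7 bond order of 0.57. As a share of its course, C6-C7 has covered 54% of the way to its product bond order. I glance at the charges on the two ends. C6 carries -0.22 e on C6 at the reactant end of the path and -0.21 e on C6 at the transition state. C7 carries -0.09 e on C7 at the reactant end of the path and -0.10 e on C7 at the transition state. As to position, the blind forecast that the transition state would be late does not hold: this is a central transition state.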